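I look first at what sits around the reacting atoms in `C1C[C@@H](c2c1cc(cc2)C)N1CCC(CC1)N(C(=O)N[C@@H](C)c1c[c:8]c(OC[CH:6]=[CH2:9])c(c1Cl)Cl)C>>C1N([C@H]2CCc3cc(ccc23)C)CCC(N(C(=O)N[C@@H](C)c2c(Cl)c(c3OC[CH:6][CH2:9][c:8]3c2)Cl)C)C1`. In the reactant, C8 is the radical carbon of the aryl ring, and the neighbouring ring carbon carries the ether oxygen. That oxygen runs through a methylene group to C6, and C6 is double-bonded to the terminal carbon C9. Two chlorines sit on the next two ring carbons beyond the oxygen. The other neighbour of C8 is a ring carbon bearing hydrogen. C9-C8 forms and C9-C6 drops to a single bond. In the product the radical sits on C6. The change drawn is an attack of an aryl radical on an allyl group that closes a six-membered ring.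

The forecaster reasoned that an aryl radical would be very reactive. It expected a strong release of energy from trading the weak alkene pi bond for a strong carbon-carbon bond. The forecaster thought attack at the unsubstituted alkene end would be favourable. The forecaster reasoned that the short tether would force the alkene to twist, and it expected this to make the closure harder. The forecaster reasoned that the chlorines would make the aryl radical somewhat more electrophilic, and it expected that to help slightly. The forecaster expected an early transition state, with the forming bond well above a normal single bond.

The optimised structure has C9-C8 at 2.31 Å at the saddle point. The guess of 2.28 Å for C9-C8 is 0.03 Å shorter than the calculated value. For the alkene bond, the calculation yields a C9-C6 length of 1.32 Å at the path's start and C9-C6 at 1.34 Å in the transition state. On the other side of the step, the structure shows C9-C8 at 1.51 Å at the product end and C9-C6 at 1.48 Å at the product end of the path.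

Now for the energies. Energies are gas-phase electronic energy, measured from the minimum at the start of the path. A neural network potential named OrbMol v2 produced the coordinates and energies. The ring closure has a barrier that comes to 7.7 kcal/mol. The blind guess of 7.2 kcal/mol for the barrier lies 0.5 kcal/mol under the calculated value. The whole step carries a reaction energy of -38.8 kcal/mol between the minima at either end. The path was traced from one starting conformer. The potential aims to copy ωB97M-V with def2-TZVPD.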